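`C[C:8](C#N)=[N+:5]=[N-:2].C/[CH:4]=[N:9]/c1ccc(F)cc1`

The ring to watch has five atoms, C8, N5, N2, N9 and C4, and the reaction as drawn is `C[C:8](C#N)=[N+:5]=[N-:2].C/[CH:4]=[N:9]/c1ccc(F)cc1>>C[C@@:8]1(C#N)[N:5]=[N:2][N:9](c2ccc(F)cc2)[C@H:4]1C`. As drawn, from left to right, this step is a 1,3-dipolar cycloaddition of a diazo compound to an imine. Partner A is `C[C:8](C#N)=[N+:5]=[N-:2]`, which bears N2, N5 and C8, and partner B is `C/[CH:4]=[N:9]/c1ccc(F)cc1`, which bears C4 and N9.

First, what the drawing alone tells me. C8 is the carbon end of the diazo unit and carries a methyl group and a cyano group, with no hydrogen. C4 carries a methyl group and one hydrogen. N9 carries the para-fluorophenyl ring. Two bonds form, C8-C4 and N2-N9, and nothing is drawn as breaking. C8-N5 drops to a single bond, and C4-N9 drops to a single bond. N5-N2 is drawn double on both sides. In the product, C8 and C4 are neighbouring stereocentres in the new ring.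

Does an intermediate lie between the closing of C8-C4 and that of N2-N9, or is there a single passage? The path runs in one stage.

How long are the new bonds at the saddle point? The optimised transition state has 2.07 Å for C8-C4 and 2.13 Å for N2-N9 at the transition state. The finished ring has a C8-C4 distance of 1.56 Å at the product end of the path and an N2-N9 distance of 1.35 Å.

Bond orders are Wiberg bond orders in the IAO basis and charges are IAO charges, at B3LYP-D3(BJ)/def2-SVP. Which of the two new bonds has come further? The transition state has C8-C4 with a bond order of 0.46 at the transition state and N2-N9 with a bond order of 0.34. C8-C4 has covered 49% of the way to its product bond order, and N2-N9 has covered 28% of the way to its product bond order. Along the path N2-N9 lags behind C8-C4. The step carries a synchronicity of 0.74 at the transition state.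

What about the three bonds already present in the ring? The saddle point has C8-N5 with a bond order of 1.06 at the transition state, C4-N9 with a bond order of 1.42 and N5-N2 with a bond order of 2.34.

And where does the saddle point lie between the two ends? On average the two forming bonds stand at 39% of their change in bond order, and the saddle point is early.

Next, which partner gives electrons? Partner A has given up 0.07 e of charge at the transition state, and partner B has taken up 0.07 e of charge at the transition state. Now the carbon end of partner A on its own: the path starts with C8 with a charge of -0.11 e at the reactant end of the path and reaches C8 with a charge of -0.01 e at the transition state. And the frontier orbitals? The gap from the HOMO of partner B to the LUMO of partner A at B3LYP-D3(BJ)/def2-SVP, 3.8 eV, is smaller than the gap from the HOMO of partner A to the LUMO of partner B at B3LYP-D3(BJ)/def2-SVP, 5.6 eV.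

Energies from here on. Unless something else is named, an energy here is an electronic energy at PBE0-D3(BJ)/def2-SVP on geometries from B3LYP-D3(BJ)/def2-SVP in the gas phase and a barrier is counted from the separated molecules.

What does it cost to bend each partner into shape? The electronic distortion energy of partner A at B3LYP-D3(BJ)/def2-SVP in the gas phase, 27.8 kcal/mol, is larger than that of partner B, 13.0 kcal/mol. Set against that cost is an electronic interaction energy of -23.4 kcal/mol between the two distorted partners at the transition state at B3LYP-D3(BJ)/def2-SVP in the gas phase.

How high is the climb? The calculation gives a 16.9 kcal/mol barrier above the separated molecules, in electronic energy at PBE0-D3(BJ)/def2-SVP//B3LYP-D3(BJ)/def2-SVP in the gas phase.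

Where does the step end? The new ring closes the step with a reaction energy that comes to -29.6 kcal/mol between the separate, relaxed molecules of the two sides, in electronic energy at PBE0-D3(BJ)/def2-SVP//B3LYP-D3(BJ)/def2-SVP in the gas phase.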